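`FC(F)(F)c1cccc(C[S@H+:7][SiH2-:3])c1`

On the reacting atoms of this step sit a benzylic methylene group at S7 and two hydrogens at Si3, with H7 on S7 as the atom that changes partners: `FC(F)(F)c1cccc(C[S@H+:7][SiH2-:3])c1>>FC(F)(F)c1cccc(C[S:7][SiH3:3])c1`.

The step drawn here, read from left to right, is a shift of a hydrogen from sulfur to silicon in the Lewis adduct of a silylene with a single thiol molecule, the second half of the insertion into the S-H bond, computed in the gas phase.

What else does the reactant carry at its reacting atoms? S7 is bonded to three atoms, the methylene carbon, Si3 and H7, and it carries the formal positive charge. Si3 is also bonded to three atoms, S7 and its two hydrogens, and it carries the formal negative charge.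

Where does the remaining substituent stand? The methylene carbon links S7 to a benzene ring, and the trifluoromethyl group stands meta to that link.

Which bonds change? The S7-H7 bond breaks and the Si3-H7 bond forms. H7 travels between two atoms that are joined to each other in the reactant.

What is new in the product? Si3 now bears three hydrogens, the former H7 among them, and S7 bears two groups, the methylene carbon and Si3. Neither atom carries a formal charge.

On geometries from B3LYP-D3(BJ)/def2-SVP throughout: electronic energies in the gas phase, with barriers from the reactant at its lowest located minimum. 18.2 kcal/mol at M06-2X/def2-TZVP, 19.3 kcal/mol at ωB97M-V/def2-TZVP: this step's barrier moves by +1.1 kcal/mol between the two. Eight of ten of the 141 steps of its class computed alike show a move between +0.7 kcal/mol and +1.3 kcal/mol, with a median of +1.0 kcal/mol: this step lies inside that span. For a next step of this class computed alike, add the class's median to its barrier at M06-2X/def2-TZVP and allow 0.3 kcal/mol either way for the barrier at ωB97M-V/def2-TZVP: of the steps counted, eight of ten or more bear that out. Left as it stands, this step's 18.2 kcal/mol at M06-2X/def2-TZVP lies 1.1 kcal/mol from its barrier at ωB97M-V/def2-TZVP; the sum with the median, 19.2 kcal/mol, is 0.1 kcal/mol off, within the allowance. This step belongs to the 141 steps counted.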